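A methyl group on the ring nitrogen, two carbonyl groups side by side on the neighbouring carbons, and a nitrophenyl group on the ring carbon at the other side of that nitrogen: these are what sit around the reacting atoms in `C[N:9]1[C:8](=[O:5])[C:4](=[O:2])[CH:6]=[C:3]1c1cccc([N+](=O)[O-])c1>>C/[N:9]=[C:3](\c1cccc([N+](=O)[O-])c1)[CH:6]=[C:4]=[O:2].[C-:8]#[O+:5]`. As drawn, from left to right, this step is a loss of carbon monoxide from a pyrrole-2,3-dione to an imidoylketene.

The starting dione is a five-membered ring of one nitrogen and four carbons. Going round it from the nitrogen N9, C8 carries the carbonyl oxygen O5 and is bonded to N9 on one side and to C4 on the other. C4 carries the other carbonyl oxygen, O2, and is bonded to C6. C6 bears one hydrogen and has a double bond to C3. C3 is bonded to N9 and carries the aryl ring, whose nitro group stands meta to that attachment. N9 bears the methyl group, so it has three carbons on it: C8, C3 and the methyl carbon.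

Two bonds break: N9-C8 and C8-C4. Those are the two ring bonds at C8, so C8 and its oxygen O5 end up as a separate molecule, carbon monoxide, in which C8-O5 rises to a triple bond. The other product is an open chain. There N9-C3 rises to a double bond, C6-C3 drops to a single bond and C4-C6 rises to a double bond. N9 now bears the methyl group and C3 alone, C3 keeps the aryl ring, C6 keeps its hydrogen, and C4 has double bonds to C6 and O2, the ketene end of the chain.

B3LYP-D3(BJ)/def2-SVP, gas phase, for energies, geometries and harmonic frequencies alike; in this class one molecule passes through the saddle point, and both barriers count from the reactant at its lowest located minimum. Zero-point energy is what a molecule's vibrations keep at absolute zero; a barrier takes in its change from starting point to saddle point. 44.7 kcal/mol in electronic energy, 41.2 kcal/mol with zero-point energy: a correction of -3.5 kcal/mol. 176 reactions counted for the class: a median correction of -3.5 kcal/mol, four in five between -3.7 kcal/mol and -3.2 kcal/mol. A margin of 0.3 kcal/mol around the electronic barrier less 3.5 kcal/mol took in at least four in five of these reactions: keep it for a further reaction. 44.7 kcal/mol less 3.5 kcal/mol leaves 41.2 kcal/mol; computed: 41.2 kcal/mol; the gap, 0.0 kcal/mol, lies inside the margin.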